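Start with what the forecaster could see, and what was hidden. On view were the two drawn structures, `N/[C:8]([C:4](=O)[CH2:6]O)=[CH:9]/O` and `N[C:8](=[C:4]=O)[C@H:9](O)[CH2:6]O`, the list of bonds that change, and the method to be used. Hidden was every number of the calculation.

What do you read off the drawings yourself? C6 is the methylene carbon that carries a hydroxyl group, and in the reactant it is bonded to the carbonyl carbon C4. In the product it is bonded to C9, the carbon that bears the other hydroxyl group. C6-C4 breaks and C6-C9 forms. C4 and C9 are both attached to C8, the carbon with the amino group. So C4, C8, C9 and C6 are the four reacting atoms, and they close a ring of four atoms at the transition state. C4-C8 rises to a double bond, and C8-C9 drops to a single bond.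

Now the forecast. The forecaster reasoned that a saturated carbon migrating across a ring of this size has only one orbital to share between the old bond and the new one. It reasoned that the geometry would force poor overlap, so the step should be hard for a closed-shell neutral molecule. The forecaster thought that the amino and hydroxyl groups could lend the transition state some polar help. The barrier was therefore expected to be high. For the geometry, the forecaster pictured C6 bridging C4 and C9 through two partial bonds alike in length, with the forming bond expected to be a little the shorter. The transition state was expected to be central.

How long are the two partial bonds at the saddle point? Take the new one to begin with: the optimised structure has C6-C9 measuring 2.23 Å at the transition state, against C6-C9 measuring 1.53 Å at the product end of the path. The blind forecast of 2.05 Å for C6-C9 at the transition state was 0.18 Å too short. Then the old bond. It starts as C6-C4 measuring 1.53 Å at the reactant end of the path, and the saddle point shows C6-C4 measuring 2.08 Å at the transition state. On that distance, the forecast of 2.10 Å for C6-C4 was 0.02 Å too long, which counts as a hit. The guess that the forming bond would be a little the shorter did not hold: at this saddle point it is the longer.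

How far has each bond come? You need a convention here: by bond order is meant the Wiberg bond order in the IAO basis, by charge the IAO charge, at B3LYP-D3(BJ)/def2-SVP. By this count C6-C9 has made 37% of its change in bond order at the transition state, and C6-C4 has made 59% of its change in bond order. For the pair, the two forming and breaking bonds have made 48% of their change in bond order on average. The neighbours in the ring appear as C4-C8 with a bond order of 1.45 and C8-C9 with a bond order of 1.08. As to where the saddle point lies on the path, the blind forecast that the transition state would be central holds: this is a central transition state.

What does the migrating carbon carry? The analysis assigns a charge of -0.09 e on C6 at the reactant end of the path and a charge of -0.20 e on C6 at the transition state. In addition, the path has a single stage.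

That leaves the energies, and a word on how they are counted: what follows is electronic energy at ωB97M-V/def2-TZVP on geometries from B3LYP-D3(BJ)/def2-SVP in the gas phase wherever nothing else is named, with each barrier counted from the minimum at the reactant end of the path. From one minimum to the other, the calculation gives a reaction energy of 15.7 kcal/mol in electronic energy between the minima at the two ends of the path at ωB97M-V/def2-TZVP//B3LYP-D3(BJ)/def2-SVP in the gas phase. How high is the climb? The saddle point stands for an 81.2 kcal/mol barrier in electronic energy above the minimum at the reactant end of the path at ωB97M-V/def2-TZVP//B3LYP-D3(BJ)/def2-SVP in the gas phase. The blind forecast of 58.0 kcal/mol for the barrier in electronic energy above the minimum at the reactant end of the path at ωB97M-V/def2-TZVP//B3LYP-D3(BJ)/def2-SVP in the gas phase was 23.2 kcal/mol too low.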